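`c1(Cn2[c:3]([NH:4][C:1](=[O:5])[c:6]3[cH:2]cccc3)c(nc2)C#N)c(Cl)cccc1`

The part that moves is the bond C1-N4, which joins the carbonyl carbon C1 to the nitrogen N4 in this molecule: `c1(Cn2[c:3]([NH:4][C:1](=[O:5])[c:6]3[cH:2]cccc3)c(nc2)C#N)c(Cl)cccc1`. C1 carries O5 and, through C6, a phenyl ring. N4 carries H4 and C3, a carbon of a five-membered ring with two nitrogens. In that ring, one neighbour of C3 bears a cyano group, and the other is a ring nitrogen bearing a benzyl group with chlorine on the aryl carbon next to the attachment. The step is a rotation around the carbon-nitrogen bond of an N-aryl amide. H4 and C3 trade places: H4 is on the side of O5 before the turn, C3 after the turn. The neural network potential OrbMol v2 produced energies and geometries.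

The forecaster read the axis as an amide bond with partial double character, whose rotation had to break the donation of the lone pair on N4 into the carbonyl. The forecaster took the start for the less favoured form of a secondary amide, with the ring on C3 and the phenyl ring on C1 on one side, crowding or stacking, and with the bond dipoles poorly aligned. The end looked like the normal form, and the forecaster therefore expected the step to run downhill. Because the climb began from the higher minimum, the forecaster placed the barrier below the usual full amide value. The forecaster lowered it further for three reasons: the cyano-bearing ring was electron-poor and competed weakly for the lone pair, the phenyl ring made the carbonyl a weaker acceptor, and the crowding eased partway up. The forecaster also judged that the imidazole ring, flanked by the benzyl and cyano groups, sat twisted from the amide plane and had little extra resonance to lose. At the saddle, the forecaster pictured N4 pyramidalising as the lone pair left the carbonyl, which stretched C1-N4 toward a single bond.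

How do the atoms around the axis travel? The dihedral angle O5-C1-N4-H4 passes from about 5° before the turn to 66° at the saddle point and to about 180° after the turn. Before the turn the torsion O5-C1-N4-C3 is about -165°, at the transition state -62°, after the turn about -15°. At the transition state H4 and C3 straddle the carbonyl plane and lean toward O5.

What happens to the bonds and to N4? C1-N4 moves from 1.39 Å before the turn to 1.46 Å at the saddle point and to 1.38 Å after the turn. The forecast of 1.45 Å for the axis at the transition state came out 0.01 Å too short. Before the turn the angle sum at N4 is 359°, at the saddle point about 335°, after the turn 358°. C1-O5 is 1.21 Å at all three points. C1-C6 passes from 1.50 Å through 1.48 Å at the transition state to 1.49 Å. C1-C6 turns as well on the way, and the twist about C1-C6 (zero when flat) goes from about 40° before the turn to about 5° in the transition state and to about 30° after the turn.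

What does the turn cost? The scale is gas-phase electronic energy, from the first minimum. The calculation yields a barrier of 11.6 kcal/mol. A single initial conformer underlies the barrier. The guess of 13.0 kcal/mol for the barrier turned out 1.4 kcal/mol too high. Just one of the two paths over the top was computed. The same path gives 13.7 kcal/mol for the reverse step. The end lies 2.1 kcal/mol below the start. The guess of -3.5 kcal/mol for the end minus the start proved 1.4 kcal/mol too low. The potential was fitted to ωB97M-V with def2-TZVPD.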